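Student: How does this ring get built, and what does building it cost?

Tutor: Let's start with the drawing, `O=[C:1]=[C:4](Cl)Cl.C[C:8]#[C:2]Br>>C[C:8]1=[C:2](Br)[C:1](=O)[C:4]1(Cl)Cl`, and look at what sits on each reacting carbon. Partner A is `O=[C:1]=[C:4](Cl)Cl`, which bears C1 and C4, and partner B is `C[C:8]#[C:2]Br`, which bears C2 and C8. In partner A, C1 stands between the oxygen and C4, with a double bond drawn to each, and C4 bears two chlorine atoms. In partner B, a triple bond joins C2 and C8; C2 bears the bromine atom and C8 bears a methyl group.

Now compare the two sides. As drawn, from left to right, this step is a [2+2] cycloaddition of a ketene with an alkyne to a cyclobutenone. C1 bonds to C2, and C4 bonds to C8. Those are the two bonds that form. On the product side, C4-C1 is drawn single and C2-C8 is drawn double. C1 keeps its oxygen, and each substituent stays on its own carbon.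

That leaves some open questions. Do the two new bonds grow in step, or does one run ahead? Which way do the electrons go as the partners meet? How high is the barrier, and where does the step end?

Take the saddle point, which has a single imaginary frequency of 387i cm-1. The optimised structure there has lengths of 2.89 Å for C4-C8 and 1.88 Å for C1-C2 at the transition state. To say how far each bond has come, we need a measure: the bond orders are of Wiberg's kind, in the IAO basis, at B3LYP-D3(BJ)/def2-SVP. The bond order of C1-C2 at the transition state, 0.41, is larger than that of C4-C8, 0.08. C1-C2 is further along than C4-C8 at the transition state. In terms of progress, C1-C2 has covered 41% of the way to its product bond order at the transition state, while C4-C8 has covered 8% of the way to its product bond order. The motion across the saddle point tells a matching story, in that C1-C2 makes up 99% of the stretching of the two forming bonds in the imaginary mode. Where does that place the saddle point on the path? On average the two forming bonds stand at 25% of their change in bond order at the transition state, and the transition state is early.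

Which pairing of frontier orbitals lies closer in energy? The gap from the HOMO of partner B to the LUMO of partner A at B3LYP-D3(BJ)/def2-SVP, 4.3 eV, is smaller than the gap from the HOMO of partner A to the LUMO of partner B at B3LYP-D3(BJ)/def2-SVP, 6.8 eV.

Now for the energies. Unless something else is named, barriers are counted from the complex of the two partners and given in electronic energy, in the gas phase, at ωB97M-V/def2-TZVP//B3LYP-D3(BJ)/def2-SVP. The step faces a 19.6 kcal/mol barrier in electronic energy above the complex of the two partners at ωB97M-V/def2-TZVP//B3LYP-D3(BJ)/def2-SVP in the gas phase.

What does it cost to bend each partner into shape? The electronic distortion energy of partner A at B3LYP-D3(BJ)/def2-SVP in the gas phase, 20.9 kcal/mol, is larger than that of partner B, 5.5 kcal/mol. Once bent, the two partners meet with an electronic interaction energy of -16.3 kcal/mol between the two distorted partners at the transition state at B3LYP-D3(BJ)/def2-SVP in the gas phase.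

And where does the step end? The path closes with a reaction energy of -59.0 kcal/mol in electronic energy between the minima at the two ends of the path at ωB97M-V/def2-TZVP//B3LYP-D3(BJ)/def2-SVP in the gas phase.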